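Two new bonds have to be made in `c1ccc([N+:4](=[CH2:1])[O-:3])cc1.C[Se][CH:6]=[CH2:7]>>C[Se][C@@H:6]1[CH2:1][N:4](c2ccccc2)[O:3][CH2:7]1`: C1-C6 and O3-C7. C1 is the methylene carbon of the nitrone, bonded to N4, which also carries the phenyl ring and O3. C6 is the alkene carbon that bears the methylseleno group, and C7 is its methylene partner. No bond is drawn as breaking outright. C1-N4 drops to a single bond, and C6-C7 drops to a single bond. In the drawn product a ring of five atoms closes: C1, N4, O3, C7 and C6, with the phenyl ring on N4 and the methylseleno group on C6.

The step drawn here, read from left to right, is a 1,3-dipolar cycloaddition of a nitrone to an alkene.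

At the saddle point the reacting atoms form a ring of five atoms, and the transition state is exo. The saddle point and the minima on both sides were optimised at B3LYP-D3(BJ)/def2-SVP in gas phase. Every other level named below is a single point on those geometries.

How high is the barrier on the way to these two bonds, and how far does that number differ from one level to another? And what becomes of the reaction energy from level to level? Here the level is B3LYP-D3(BJ)/def2-SVP in the gas phase, energies are told in electronic energy and a barrier is measured from the separated molecules, save where something else is named.

Each shift starts from the geometry's own level, and the shifts come before the barriers themselves. Which way does the barrier shift when the family of functional stays and the basis set changes? Two levels answer this.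

In electronic energy in the gas phase, the change from B3LYP-D3(BJ)/def2-SVP to B3LYP/6-31G(d)//B3LYP-D3(BJ)/def2-SVP raises the barrier, counted from the separated molecules, by 7.6 kcal/mol. Next, in electronic energy in the gas phase, the change from B3LYP-D3(BJ)/def2-SVP to B3LYP-D3(BJ)/6-31G(d)//B3LYP-D3(BJ)/def2-SVP moves the barrier, counted from the separated molecules, by 0.7 kcal/mol: the two values count as about the same.

What happens when the basis set stays and the functional changes? Two further levels answer that.

In electronic energy in the gas phase, the change from B3LYP-D3(BJ)/def2-SVP to PBE0-D3(BJ)/def2-SVP//B3LYP-D3(BJ)/def2-SVP lowers the barrier, counted from the separated molecules, by 1.2 kcal/mol. For the second of them, in electronic energy in the gas phase, the change from B3LYP-D3(BJ)/def2-SVP to ωB97X-D/def2-SVP//B3LYP-D3(BJ)/def2-SVP raises the barrier, counted from the separated molecules, by 3.0 kcal/mol.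

One level remains, with the functional just named on another basis set. In electronic energy in the gas phase, the change from B3LYP-D3(BJ)/def2-SVP to ωB97X-D/def2-TZVP//B3LYP-D3(BJ)/def2-SVP raises the barrier, counted from the separated molecules, by 7.6 kcal/mol.

With the shifts told, what are the barriers themselves? Starting from the geometry's own level and then keeping the same order, the barrier in electronic energy above the separated molecules in the gas phase, always with the saddle point and the minima on both sides as optimised at B3LYP-D3(BJ)/def2-SVP, comes to 6.0 kcal/mol at B3LYP-D3(BJ)/def2-SVP, 13.6 kcal/mol at B3LYP/6-31G(d), 5.3 kcal/mol at B3LYP-D3(BJ)/6-31G(d), 4.8 kcal/mol at PBE0-D3(BJ)/def2-SVP, 9.0 kcal/mol at ωB97X-D/def2-SVP and 13.6 kcal/mol at ωB97X-D/def2-TZVP.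

Now the product against the two reactants, in the same order of levels. How much energy separates the relaxed ring from the separate nitrone and alkene?

The step carries a -35.1 kcal/mol reaction energy between the separate, relaxed molecules of the two sides, in electronic energy at B3LYP-D3(BJ)/def2-SVP in the gas phase. The first single point brings a -29.1 kcal/mol reaction energy between the separate, relaxed molecules of the two sides, in electronic energy at B3LYP/6-31G(d)//B3LYP-D3(BJ)/def2-SVP in the gas phase. Its neighbour in the series brings a -36.4 kcal/mol reaction energy between the separate, relaxed molecules of the two sides, in electronic energy at B3LYP-D3(BJ)/6-31G(d)//B3LYP-D3(BJ)/def2-SVP in the gas phase. Then comes a -42.5 kcal/mol reaction energy between the separate, relaxed molecules of the two sides, in electronic energy at PBE0-D3(BJ)/def2-SVP//B3LYP-D3(BJ)/def2-SVP in the gas phase. After it stands a -41.3 kcal/mol reaction energy between the separate, relaxed molecules of the two sides, in electronic energy at ωB97X-D/def2-SVP//B3LYP-D3(BJ)/def2-SVP in the gas phase. The series closes with a -33.9 kcal/mol reaction energy between the separate, relaxed molecules of the two sides, in electronic energy at ωB97X-D/def2-TZVP//B3LYP-D3(BJ)/def2-SVP in the gas phase.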